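Looking at `CC(C)(OC(F)(F)F)[C:8]#[CH:4].Cl[B:2](Cl)[Cl:3]>>CC(C)(OC(F)(F)F)/[C:8](=[CH:4]/[B:2](Cl)Cl)[Cl:3]`, which bonds change, and what margin should I keep on the barrier of a further step like it?

Two bonds have to be made, C4-B2 and C8-Cl3, and one has to be broken, B2-Cl3. The step drawn here, read from left to right, is a haloboration of an alkyne, boron and the halogen adding to one side over four centres. One partner is a terminal alkyne: C4 carries a hydrogen and is triply bonded to C8. C8 is also bonded to a tertiary carbon that holds two methyl groups and an oxygen, and that oxygen is capped by a trifluoromethyl group. The other partner is boron trichloride, in which B2 holds three chlorine atoms, Cl3 among them. In the product, a double bond joins C4 and C8. C4 bears its hydrogen and B2, which has two chlorine atoms left, while C8 bears Cl3 and the tertiary carbon. As drawn, B2 and Cl3 stand on the same side of that double bond, and the tertiary carbon stands across it from B2.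

The two barriers are taken from the separated molecules; one level serves throughout, B3LYP-D3(BJ)/def2-SVP, for geometries and harmonic frequencies too; free energies are for ideal gases at 1 atm each, 298.15 K; in this class two molecules meet at the saddle point. Zero-point energy, thermal enthalpy and entropy all change on the way up; the first two changes, and minus the temperature times the third, make the electronic barrier a free energy of activation. A correction of +11.8 kcal/mol leads from this step's barrier of 10.8 kcal/mol in electronic energy to 22.6 kcal/mol in free energy. The entropy term alone comes to +11.8 kcal/mol: at the saddle point two molecules move as one unit, and free motion has turned into vibration. +12.3 kcal/mol is the median correction over 59 of the class's steps, and +10.4 kcal/mol to +13.9 kcal/mol holds four in five of them; the step told here lies inside that range. The rule to carry over: electronic barrier plus 12.3 kcal/mol gives the barrier in free energy, within 1.9 kcal/mol for at least four in five counted steps. 10.8 kcal/mol plus 12.3 kcal/mol makes 23.1 kcal/mol; computed: 22.6 kcal/mol; the gap, 0.5 kcal/mol, lies inside the margin.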